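`Clc1ccc(/[CH:7]=[S+:5]/[O-:8])cc1.Cl[C:1]#[CH:4]>>Clc1ccc([C@H:7]2[S:5][O:8][CH:4]=[C:1]2Cl)cc1`

`Clc1ccc(/[CH:7]=[S+:5]/[O-:8])cc1.CS[C:1]#[CH:4]>>CS[C:1]1=[CH:4][O:8][S:5][C@H:7]1c1ccc(Cl)cc1`

One class holds both reactions shown: taken from left to right as drawn, either one is a 1,3-dipolar cycloaddition of a sulfine (a thiocarbonyl oxide) to an alkyne.

The single change between the two structures sits on C1 of the alkyne: the chloro member has a chlorine atom there, the methylthio member a methylthio group, bonded through its sulfur. On the left-hand side of each reaction stand two separate molecules. One is the same sulfine in both members, with a chlorophenyl ring on C7, a C7-S5 double bond and O8 on S5, S5 carrying the formal plus charge and O8 the formal minus. The other is the alkyne, with the C1-C4 triple bond and a hydrogen on C4. On the right-hand side stands one molecule, a five-membered ring of C7, S5, O8, C4 and C1. It has two bonds that the left-hand side lacks: C7-C1 and O8-C4. The C7-S5 bond drops to a single bond, C1-C4 is a double bond in the ring, and the formal charges are gone. No bond drawn on the left-hand side is lost outright. The changed group stands on C1 on both sides, an atom whose bonds change: at the alkyne end on the left and, on the right, on the ring carbon joined to C7.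

At neither level is a structure relaxed again: reactants and products stand as optimised at B3LYP-D3(BJ)/def2-SVP; one definition serves both members: right-hand side less left-hand side, taken between the separate, relaxed molecules of the two sides; only the level changes; the reaction energies stay electronic and in the gas phase; which member has the lower, that is the more negative, reaction energy is said only for differences above 1.0 kcal/mol. At B3LYP-D3(BJ)/def2-SVP the reaction energy of the chloro member is -66.4 kcal/mol and that of the methylthio member -63.9 kcal/mol: the chloro member is lower in reaction energy by 2.5 kcal/mol. At B3LYP-D3(BJ)/def2-TZVP the chloro member shows a reaction energy of -48.9 kcal/mol, the methylthio member one of -45.4 kcal/mol: the chloro member is lower in reaction energy by 3.5 kcal/mol. The methylthio member's reaction energy less the chloro member's equals the energy of an exchange on paper, in which the methylthio member's reaction runs forwards and the chloro member's backwards. Between B3LYP-D3(BJ)/def2-SVP and B3LYP-D3(BJ)/def2-TZVP the shifts in reaction energy are +17.5 kcal/mol for the chloro member, +18.5 kcal/mol for the methylthio member; the difference between the two changes by 1.0 kcal/mol, from +2.5 kcal/mol to +3.5 kcal/mol. In this class, where 566 pairs of 461 reactions are counted, 0.6 kcal/mol is the median size of a difference's change, 18.9 kcal/mol that of a reaction energy's shift; in eight pairs out of ten the change is 1.3 kcal/mol or less; for the 435 pairs that can be ranked at B3LYP-D3(BJ)/def2-SVP, the ranking at B3LYP-D3(BJ)/def2-TZVP is the same in 389, reversed in none and too close to call in 46; that count includes this pair. Given a further pair from this class, the difference at B3LYP-D3(BJ)/def2-SVP is kept as the estimate at B3LYP-D3(BJ)/def2-TZVP, with 1.3 kcal/mol either way covering eight cases out of ten; in 389 of the 435 ranked pairs the lower member stays the same; single reaction energies are shifted at least twice as much, 18.9 kcal/mol against 0.6 kcal/mol in the median; the accuracy of either level is not what these counts test. Carried over unchanged, this pair's difference would be off by 1.0 kcal/mol, within the 1.3 kcal/mol allowed; and the chloro member keeps the lower reaction energy from B3LYP-D3(BJ)/def2-SVP to B3LYP-D3(BJ)/def2-TZVP.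

How often such an estimate holds was counted on some computed cases of the class; for further cases it may hold less often.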